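Let's begin with what the forecaster could see, and what it could not. It had the two structures, the list of bonds that change, the level and the medium, and it had no number from the calculation. You have the same drawing in front of you: `C=[C:7](C)[N:9](N)[CH:8]=[C:1](C)C>>C=[C:7](C)[C:1](C)(C)/[CH:8]=[N:9]/N`. What can you read off it? In the reactant, N9 carries an amino group, the isopropenyl group through C7, and a chain running to C8 and on to C1, which bears two methyl groups. In the product, C1 is a quaternary carbon joined to C7, C8 and the two methyl groups. So one bond forms and one breaks: C7-C1 forms and N9-C7 breaks. N9-C8 rises to a double bond, and C1-C8 drops to a single bond.

What would you make of that with no computer at hand? The forecaster reasoned that a trigonal carbon shifting across three atoms would have no comfortable concerted geometry. It reasoned that a suprafacial passage with retention at C7 would be orbitally disfavored, and that C7 could not invert. The forecaster judged that loosening into a vinyl radical or cation beside an aza-allyl fragment would be costly as well. The forecaster concluded that the step would be expensive on either route. The forecaster pictured a bridged transition state with C7 hovering between N9 and C1. Both partial bonds were expected to be long, with the forming C7-C1 bond expected to be the longer of the two. The forecaster inferred that such a structure would resemble neither end of the path closely, which would put it in the central region.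

Now to the calculation, starting with a convention: energies are given in electronic energy at ωB97M-V/def2-TZVP//B3LYP-D3(BJ)/def2-SVP in the gas phase, unless something else is named, and a barrier is counted from the minimum at the reactant end of the path. How high is the climb? The calculation gives a barrier of 65.4 kcal/mol in electronic energy above the minimum at the reactant end of the path at ωB97M-V/def2-TZVP//B3LYP-D3(BJ)/def2-SVP in the gas phase. The blind forecast of 42.0 kcal/mol for the barrier in electronic energy above the minimum at the reactant end of the path at ωB97M-V/def2-TZVP//B3LYP-D3(BJ)/def2-SVP in the gas phase lies 23.4 kcal/mol under the calculated value. The energy balance of the whole step comes to a -6.3 kcal/mol reaction energy in electronic energy between the minima at the two ends of the path at ωB97M-V/def2-TZVP//B3LYP-D3(BJ)/def2-SVP in the gas phase. The path has a single stage.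

Now look at the saddle point, where the four reacting atoms C7, N9, C8 and C1 form a ring. It has a single imaginary frequency of 462i cm-1. Which bonds carry that motion? Here C7-C1 makes up 80% of the stretching of the two forming and breaking bonds in the imaginary mode, and N9-C7 makes up 20% of the stretching of the two forming and breaking bonds in the imaginary mode.

Take the forming bond next: the optimised structures have C7-C1 measuring 1.53 Å at the product end of the path and C7-C1 measuring 1.89 Å at the transition state. The forecast of 2.20 Å for C7-C1 is 0.31 Å longer than the calculated value. For the breaking bond, you find N9-C7 measuring 1.39 Å at the reactant end of the path and N9-C7 measuring 1.55 Å at the transition state. The forecast of 2.05 Å for N9-C7 is 0.50 Å longer than the calculated value.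

How far have the bonds come? One definition is needed here: the bond orders are of Wiberg's kind, in the IAO basis and the charges are IAO charges, at B3LYP-D3(BJ)/def2-SVP. The saddle point has a bond order of 0.58 for C7-C1 at the transition state and a bond order of 0.78 for N9-C7. For the other two bonds of the ring, you get a bond order of 1.59 for N9-C8 and a bond order of 1.13 for C1-C8.

What about the charges? On the nitrogen, the calculation places -0.07 e on N9 at the reactant end of the path and 0.05 e on N9 at the transition state. The migrating carbon has 0.11 e on C7 at the reactant end of the path and 0.12 e on C7 at the transition state. Its new partner has 0.00 e on C1 at the reactant end of the path and -0.04 e on C1 at the transition state.

Now put the bond orders on a scale from reactant to product. C7-C1 has covered 59% of the way to its product bond order, and N9-C7 has covered 31% of the way to its product bond order. C7-C1 is further along than N9-C7 at the transition state. The saddle point shows a synchronicity of 0.69 at the transition state. The two forming and breaking bonds have made 45% of their change in bond order on average at the transition state. As for its place on the path, the blind forecast that the transition state would be central holds: the transition state is central.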